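Here is the step on the board, and what you want from it are the bonds that have to be made and broken, named by their atom labels: `CC(C)CC[C:5][O:7]C.C[SiH3:1]>>CC(C)CC[C@H:5]([O:7]C)[SiH2:1]C`. As drawn, from left to right, this step is an insertion of a singlet carbene into the Si-H bond of a hydrosilane. What stands on the left? The carbene has two neighbours at its reacting carbon C5: the oxygen O7 of a methoxy group, and a methylene group that opens a branched chain. Walk along that chain and you meet a second methylene group, then a carbon carrying two methyl groups. The partner is methylsilane: Si1 carries one methyl group and three hydrogens, and H1 is the one among them that moves. Which bonds are new on the right? C5-Si1 forms, and C5-H1 forms. Which bond is gone? Si1-H1 breaks, as H1 passes from Si1 to C5. What is the product, then? It is one molecule, an ether and a silane at once. C5 has four different neighbours, namely O7, Si1, the former H1 and the chain's methylene carbon, and the drawing gives this centre a defined configuration. Si1 has its methyl group, two hydrogens and C5. Only the level of the energy changes: the geometries are those of B3LYP-D3(BJ)/def2-SVP; a reaction energy is the difference between the separate, relaxed molecules of the two sides; the energies are electronic, in the gas phase. The reaction energy of this step is -66.5 kcal/mol at B3LYP-D3(BJ)/def2-SVP, -63.4 kcal/mol at B3LYP-D3(BJ)/def2-TZVP; that is a shift of +3.1 kcal/mol. Among the 39 steps counted for this class, shifts run from +3.0 kcal/mol to +4.9 kcal/mol in eight cases of ten, with a median of +4.1 kcal/mol; this step, one of those counted, lies inside that span. As to a further step of the class, the reaction energy at B3LYP-D3(BJ)/def2-TZVP is estimated as the one at B3LYP-D3(BJ)/def2-SVP plus 4.1 kcal/mol, with a margin of 1.1 kcal/mol, as far as that span reaches from the median; that margin is on the change of level alone. On this step: -66.5 kcal/mol plus 4.1 kcal/mol gives -62.4 kcal/mol; the value computed at B3LYP-D3(BJ)/def2-TZVP is -63.4 kcal/mol, 1.0 kcal/mol away, inside the margin.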